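The reactant end of the path holds two partners, the nitrile ylide `[CH2-][N+]#CC` and the alkene `C/C=C\CC#N`. Labelled on its reacting atoms, the step is drawn as `C[C:1]#[N+:9][CH2-:2].C/[CH:6]=[CH:8]\CC#N>>C[C:1]1=[N:9][CH2:2][C@@H:8](CC#N)[C@H:6]1C`.

The step drawn here, read from left to right, is a 1,3-dipolar cycloaddition of a nitrile ylide to an alkene.

In the ylide, C1 bears a methyl group and is joined to N9 by a triple bond; N9 carries a formal positive charge and is joined in turn to C2, a methylene end with a formal negative charge. In the alkene, a double bond joins C6 and C8; C6 bears a methyl group, and C8 bears a side chain that ends in a cyano group. The drawing joins the two ends of the ylide, C1 and C2, to the two alkene carbons: C1-C6 forms, C2-C8 forms, C1-N9 drops to a double bond, and C6-C8 drops to a single bond. The product as drawn carries no formal charges and holds a five-membered ring with one nitrogen atom. Read round that ring, the atoms run C1, N9, C2, C8, C6, and the methyl groups on C1 and C6 and the side chain on C8 stay outside it. C6 and C8 are stereocentres in the drawn product.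

Where on the way between the two ends does the transition state lie? The transition state comes at 42% of the stretch of the path in which the bonds change.

Two conventions apply to what comes next. The setting, unless another is named: electronic energy, B3LYP-D3(BJ)/def2-SVP, the gas phase, with a barrier measured from the complex of the two partners. By bond order is meant the Wiberg bond order in the IAO basis.

How high does that transition state stand? The calculation gives a barrier of 10.1 kcal/mol above the complex of the two partners, in electronic energy at B3LYP-D3(BJ)/def2-SVP in the gas phase. Right beside it stands a barrier of 12.4 kcal/mol above the complex of the two partners, in electronic energy at ωB97M-V/def2-TZVP//B3LYP-D3(BJ)/def2-SVP in the gas phase.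

What separates C1 from C6, and C2 from C8, at the transition state? 42% into the stretch of the path in which the bonds change, the electronic energy at B3LYP-D3(BJ)/def2-SVP in the gas phase stands at 10.1 kcal/mol above the complex of the two partners; C1-C6 is 2.34 Å long (bond order 0.26), C2-C8 is 2.59 Å long (0.23).

How far have the forming bonds C1-C6 and C2-C8 come in bond order at this place? At the transition state the two forming bonds stand, on average, at 25% of their change in bond order; under 40% counts as early and over 60% as late, so it is early; the per cent of the stretch measures something else, the place on the way. The path runs in one stage.

Along the path, the four atoms to watch remain C1, C6, C2 and C8. 99% into the stretch of the path in which the bonds change, the electronic energy at B3LYP-D3(BJ)/def2-SVP in the gas phase stands at 49.2 kcal/mol below the complex of the two partners; C1-C6 is 1.66 Å long (bond order 0.93), C2-C8 is 1.75 Å long (0.92).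

At 99% of that stretch the path is not yet at its end: the energy there lies 14.4 kcal/mol above the minimum at the product end of the path. The calculation finds a reaction energy that comes to -63.6 kcal/mol between the minima at the two ends of the path, in electronic energy at B3LYP-D3(BJ)/def2-SVP in the gas phase. On the same geometries the more reliable ωB97M-V/def2-TZVP gives this step a reaction energy of -71.1 kcal/mol.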